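`O=[C:9]1[CH2:8][CH:7]=[CH:1][C@H:5](C(F)(F)F)[O:3]1`

Start with the bonds, and keep your eye on the labels. Two bonds have to break in this reaction, C8-C9 and C5-O3. O3-C9 rises to a double bond. C8-C7 rises to a double bond, C1-C5 rises to a double bond, and C7-C1 drops to a single bond. Here is the whole change, drawn for the trifluoromethyl member: `O=[C:9]1[CH2:8][CH:7]=[CH:1][C@H:5](C(F)(F)F)[O:3]1>>O=[C:9]=[O:3].FC(F)(F)/[CH:5]=[CH:1]/[CH:7]=[CH2:8]`.

Look at the left-hand side. You have a ring of six atoms, five carbons and one oxygen, with a carbonyl group in it and one double bond. Walk round it with me. From C9, the carbonyl carbon, you pass the methylene carbon C8, then C7 and C1, joined by the double bond, then C5, and then O3, which leads back to C9. Now the right-hand side. The ring has come apart into two molecules: carbon dioxide, `O=[C:9]=[O:3]`, which holds C9 and O3, and a chain of four carbons with two double bonds, `[CH2:8]=[CH:7]/[CH:1]=[CH:5]/C(F)(F)F`, which holds C5, C1, C7 and C8.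

What differs from member to member? One thing: the group on C5. C5 is one end of the breaking bond C5-O3, and the group stands directly on it. Neither C8 nor C9 bears the group. There are seven members: the trifluoromethyl member, `O=C1CC=C[C@H](C(F)(F)F)O1`; the pentafluorophenyl member, `O=C1CC=C[C@@H](c2c(F)c(F)c(F)c(F)c2F)O1`; the tert-butyl member, `CC(C)(C)[C@H]1C=CCC(=O)O1`; the trifluoroacetyl member, `O=C1CC=C[C@H](C(=O)C(F)(F)F)O1`; the 4-cyanophenyl member, `N#Cc1ccc([C@@H]2C=CCC(=O)O2)cc1`; the 4-acetylphenyl member, `CC(=O)c1ccc([C@H]2C=CCC(=O)O2)cc1`; and the 4-(methoxycarbonyl)phenyl member, `COC(=O)c1ccc([C@H]2C=CCC(=O)O2)cc1`.

How would you sort them? Try the atom bound to C5. It is a carbon every time, but of three kinds. In the trifluoromethyl and tert-butyl members it is a saturated carbon carrying three fluorines or three methyl groups. In the trifluoroacetyl member it is a carbonyl carbon. In the other four it is a carbon of a benzene ring: the pentafluorophenyl ring has fluorine on all five remaining positions, and the other three rings have one substituent each, opposite the point of attachment.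

How high is the barrier in each case, and what goes along with it? Before any energy, the ground rules: barriers are counted from the reactant at its lowest located minimum; unless something else is named they are given in electronic energy, in the gas phase, at ωB97M-V/def2-TZVP//B3LYP-D3(BJ)/def2-SVP. Take a saturated carbon on C5 against a benzene ring: the barrier in electronic energy above the reactant at its lowest located minimum at ωB97M-V/def2-TZVP//B3LYP-D3(BJ)/def2-SVP in the gas phase for the pentafluorophenyl member, 40.4 kcal/mol, is lower than that for the trifluoromethyl member, 49.7 kcal/mol. Now put the carbonyl carbon beside the other saturated one: the barrier in electronic energy above the reactant at its lowest located minimum at ωB97M-V/def2-TZVP//B3LYP-D3(BJ)/def2-SVP in the gas phase for the trifluoroacetyl member, 47.1 kcal/mol, is higher than that for the tert-butyl member, 42.7 kcal/mol. Two of the rings with one substituent come next: the barrier in electronic energy above the reactant at its lowest located minimum at ωB97M-V/def2-TZVP//B3LYP-D3(BJ)/def2-SVP in the gas phase for the 4-cyanophenyl member, 39.5 kcal/mol, and that for the 4-acetylphenyl member, 38.7 kcal/mol, are about the same. The third of that kind comes out with a 38.7 kcal/mol barrier in electronic energy above the reactant at its lowest located minimum at ωB97M-V/def2-TZVP//B3LYP-D3(BJ)/def2-SVP in the gas phase for the 4-(methoxycarbonyl)phenyl member. Put all seven side by side and you have a range of 11.0 kcal/mol between the lowest and the highest value of the barrier in electronic energy above the reactant at its lowest located minimum at ωB97M-V/def2-TZVP//B3LYP-D3(BJ)/def2-SVP in the gas phase in the series.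

Which other quantity changes along with the barrier? Take the reaction energy. In rising order of the reaction energy in electronic energy between the separate, relaxed molecules of the two sides at ωB97M-V/def2-TZVP//B3LYP-D3(BJ)/def2-SVP in the gas phase: the trifluoroacetyl member, -4.5 kcal/mol; the 4-cyanophenyl member, -2.3 kcal/mol, and the 4-acetylphenyl member, -2.0 kcal/mol, and the 4-(methoxycarbonyl)phenyl member, -1.9 kcal/mol, and the pentafluorophenyl member, -1.8 kcal/mol, about the same; the trifluoromethyl member, 0.6 kcal/mol; the tert-butyl member, 3.8 kcal/mol. Does the reaction energy go along with the barrier here?

Among the seven members, in nine of the fifteen pairs that differ in both, the lower barrier in electronic energy above the reactant at its lowest located minimum at ωB97M-V/def2-TZVP//B3LYP-D3(BJ)/def2-SVP in the gas phase goes with the lower reaction energy between the separate, relaxed molecules of the two sides, in the other six with the higher: the two do not go one way together; in two further pairs the barrier differs though the reaction energy does not.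

Now the two breaking bonds. You need a scale for them: bond orders are Wiberg bond orders in the IAO basis, at B3LYP-D3(BJ)/def2-SVP. Where does the transition state stand on the way from reactant to products? The transition state is central in all seven members. And which of the two bonds has come further? At the transition state of the trifluoromethyl member, C5-O3 is further along than C8-C9. In numbers, C5-O3 has covered 68% of the way to its product bond order at the transition state of the trifluoromethyl member, and C8-C9 has covered 38% of the way to its product bond order. Now a group of another kind: C5-O3 has covered 67% of the way to its product bond order at the transition state of the trifluoroacetyl member, and C8-C9 has covered 34% of the way to its product bond order. Then a benzene ring: C5-O3 has covered 72% of the way to its product bond order at the transition state of the pentafluorophenyl member, and C8-C9 has covered 31% of the way to its product bond order.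

One quantity remains: how evenly do the bonds change? The calculation finds a synchronicity of 0.72 at the transition state of the trifluoromethyl member, a synchronicity of 0.61 at the transition state of the pentafluorophenyl member and a synchronicity of 0.66 at the transition state of the tert-butyl member. The next three come to a synchronicity of 0.68 at the transition state of the trifluoroacetyl member, a synchronicity of 0.61 at the transition state of the 4-cyanophenyl member and a synchronicity of 0.60 at the transition state of the 4-acetylphenyl member. To these you add a synchronicity of 0.60 at the transition state of the 4-(methoxycarbonyl)phenyl member.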